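Five atoms make up the ring in which the bonds change at the saddle point of this step, and the labels in the reaction as drawn mark them: `N#Cc1ccc([N:2]=[N+:8]=[N-:1])cc1.NC(=O)[CH:3]=[CH2:5]>>N#Cc1ccc([N:2]2[N:8]=[N:1][C@H:3](C(N)=O)[CH2:5]2)cc1`.

The step drawn here, read from left to right, is a 1,3-dipolar cycloaddition of an azide to an alkene.

Start with the left-hand molecule, `N#Cc1ccc([N:2]=[N+:8]=[N-:1])cc1`. It is a benzene ring with two groups para to one another: a cyano group and an azide. The azide is a chain of three nitrogens. N2 is the inner one, bonded straight to a carbon of the benzene ring. N8 is the middle one and carries the formal plus charge. N1 is the outer one, carries the formal minus charge and has no other substituent. The second molecule, `[CH2:5]=[CH:3]C(N)=O`, is acrylamide. Its carbon-carbon double bond joins C3 to C5. C3 bears one hydrogen and the carbonyl carbon of a primary amide group, so the amide sits directly on a reacting atom. C5 is the bare methylene end, with two hydrogens and no other group.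

Now follow the atoms across the arrow. Two bonds form: N2-C5 closes between the aryl-bearing nitrogen and the methylene end, and N1-C3 closes between the outer nitrogen and the amide-bearing carbon. No bond breaks in the drawing. N2-N8 drops to a single bond, and C5-C3 drops to a single bond. The link between N8 and N1 is drawn double on both sides of the arrow, and the formal charges on N8 and N1 are gone in the product.

The product, `N#Cc1ccc([N:2]2[CH2:5][C@@H:3](C(N)=O)[N:1]=[N:8]2)cc1`, has a five-membered ring of three nitrogens and two carbons. Read around that ring, the atoms run N2, N8, N1, C3, C5 and back to N2. The aryl group stays on N2, which now holds the aryl carbon, N8 and C5. The amide stays on C3, which now holds N1, C5, the amide carbon and one hydrogen. That makes C3 a stereocentre, and the product is drawn with one configuration there. C5 is now a ring methylene between N2 and C3. The cyano group takes no part in the bond changes as drawn.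

A bond's progress is the share made of its change in Wiberg bond order from end to end of the path; the energies, electronic, in the gas phase, at B3LYP-D3(BJ)/def2-SVP, count from the complex of the two partners.

This step's barrier is 18.7 kcal/mol and its reaction energy -23.3 kcal/mol.

At the saddle point N2-C5 measures 2.11 Å (bond order 0.34) and N1-C3 measures 2.21 Å (bond order 0.32).

34%: so far, on the mean, the two forming bonds have come at the saddle point; over 434 steps of the class, computed alike, the median is 35%, and the middle eight tenths run from 26% to 39%: this step lies inside that span.

Up to a reaction energy of -21.0 kcal/mol, their median, these steps make up the more downhill half, with saddle points at a median of 34%; the other half at 37%: in this class the bonds have come less far at the saddle points of the more downhill steps; this step is of the more downhill half.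

Its class beside two others computed alike, in the order of their median reaction energies; each gives that median and the median of how far the bonds have come at the saddle points: a retro-Diels-Alder loss of dinitrogen from the bicyclic adduct of an azine and an alkene, 196 steps: -35.2 kcal/mol, 39%; this step's class, 434 steps: -21.0 kcal/mol, 35%; a [2+2] cycloreversion of a beta-lactone to a ketene and a carbonyl compound, 143 steps: +25.4 kcal/mol, 62%.

In this step's class the bonds have come within 9 points of the class's median in eight of ten or more of the steps: so much to allow for on a next step of the class; less far the more downhill that next step is.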